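`C[C:5]#[N+:7][N-:3]/[CH:1]=[C:2](/C1CCC1)[CH3:9]`

The bonds to account for are two: H9-C9 breaks and H9-C5 forms, in the reaction `C[C:5]#[N+:7][N-:3]/[CH:1]=[C:2](/C1CCC1)[CH3:9]>>C/[CH:5]=[N:7]/[N:3]=[CH:1]\[C:2](C1CCC1)=[CH2:9]`. What else changes in the drawing? C9 is the carbon of a methyl group on C2 in the reactant and becomes a methylene end, and C9-C2 rises to a double bond. C2-C1 drops to a single bond, and C1-N3 rises to a double bond. N7-C5 is drawn triple on the left and double on the right. The formal charges on N7 and N3 are gone from the product. The four-membered carbon ring on C2 is drawn alike on both sides.

That much can be read from the structures, and none of it is an energy. The step drawn here, read from left to right, is a [1,6] shift of hydrogen from a methyl group, cis to the dipole on the far carbon of the vinyl group, to the nitrile carbon of an N-vinyl nitrile imine, giving an azine. This shift is one of two rival steps of this nitrile imine, and this calculation does not show it to beat the other, ring closure to a 4H-pyrazole.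

So what has to be known about this one step? How high is its saddle point? Where does the product lie against the reactant? And what becomes of each number when the level changes and the structures stay? The saddle point and the minima on both sides were optimised at B3LYP-D3(BJ)/def2-SVP, and every other level taken up here is a single point on those structures.

For the energies that now come, here the level is B3LYP-D3(BJ)/def2-SVP in the gas phase, energies are told in electronic energy and a barrier is measured from the reactant at its lowest located minimum, save where something else is named. The calculation finds a barrier that comes to 25.2 kcal/mol above the reactant at its lowest located minimum, in electronic energy at B3LYP-D3(BJ)/def2-SVP in the gas phase. What of the two ends of the step? For them it has a reaction energy of -18.8 kcal/mol between the reactant and the product, each at its lowest located minimum, in electronic energy at B3LYP-D3(BJ)/def2-SVP in the gas phase.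

Those two numbers belong to one level, and a sceptic asks for the next. What does the closest name, B3LYP/def2-SVP, give on the same structures? Its answer is a barrier that comes to 27.7 kcal/mol above the reactant at its lowest located minimum, in electronic energy at B3LYP/def2-SVP//B3LYP-D3(BJ)/def2-SVP in the gas phase. For the ends of the step there stands a reaction energy of -16.1 kcal/mol between the reactant and the product, each at its lowest located minimum, in electronic energy at B3LYP/def2-SVP//B3LYP-D3(BJ)/def2-SVP in the gas phase. Going from B3LYP-D3(BJ)/def2-SVP to B3LYP/def2-SVP//B3LYP-D3(BJ)/def2-SVP, in electronic energy in the gas phase, raises the barrier, counted from the reactant at its lowest located minimum, by 2.5 kcal/mol.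

What of another functional on the same basis set, PBE0-D3(BJ)/def2-SVP? This single point returns a barrier that comes to 24.4 kcal/mol above the reactant at its lowest located minimum, in electronic energy at PBE0-D3(BJ)/def2-SVP//B3LYP-D3(BJ)/def2-SVP in the gas phase. Its account of the two ends is a reaction energy of -17.5 kcal/mol between the reactant and the product, each at its lowest located minimum, in electronic energy at PBE0-D3(BJ)/def2-SVP//B3LYP-D3(BJ)/def2-SVP in the gas phase. Going from B3LYP-D3(BJ)/def2-SVP to PBE0-D3(BJ)/def2-SVP//B3LYP-D3(BJ)/def2-SVP, in electronic energy in the gas phase, moves the barrier, counted from the reactant at its lowest located minimum, by 0.8 kcal/mol: the two values count as about the same.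

One question remains: what do another functional and another basis set give at once, in M06-2X/6-311+G(d,p)? The answer comes as a barrier that comes to 27.6 kcal/mol above the reactant at its lowest located minimum, in electronic energy at M06-2X/6-311+G(d,p)//B3LYP-D3(BJ)/def2-SVP in the gas phase. The ends of the step come out with a reaction energy of -22.9 kcal/mol between the reactant and the product, each at its lowest located minimum, in electronic energy at M06-2X/6-311+G(d,p)//B3LYP-D3(BJ)/def2-SVP in the gas phase. Going from B3LYP-D3(BJ)/def2-SVP to M06-2X/6-311+G(d,p)//B3LYP-D3(BJ)/def2-SVP, in electronic energy in the gas phase, raises the barrier, counted from the reactant at its lowest located minimum, by 2.4 kcal/mol.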